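Let us put the step on the board: `[CH:2]#[N+:8][NH-:6].C/[CH:7]=[CH:3]\C1OCCO1>>C[C@@H:7]1[CH:2]=[N:8][NH:6][C@@H:3]1C1OCCO1`.

Two bonds have to be made, C2-C7 and N6-C3. Meanwhile C7-C3 drops to a single bond, and C2-N8, drawn triple on the left, is drawn double on the right. As drawn, from left to right, this step is a 1,3-dipolar cycloaddition of a nitrile imine to an alkene.

Let us read the partners. In the three-atom partner, C2 carries one hydrogen, N8 carries the formal positive charge, and N6 carries the formal negative charge and one hydrogen. In the alkene, C7 carries a methyl group, and C3 carries a five-membered ring with two oxygens, joined through the carbon between those oxygens. The new bonds give a product with a five-membered ring of C2, N8, N6, C3 and C7.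

At the saddle point the reacting atoms form a ring of five atoms. That saddle point and the minima on both sides are optimised at B3LYP-D3(BJ)/def2-SVP, and every other level here is a single point on those structures. How high is the saddle point, and how far does that number differ from level to level? And what lies between the two sides?

What follows is electronic energy at B3LYP-D3(BJ)/def2-SVP in the gas phase, with each barrier counted from the separated molecules, wherever nothing else is named. The opening entry on the board is a barrier of 4.2 kcal/mol at B3LYP-D3(BJ)/def2-SVP in the gas phase, in electronic energy, above the separated molecules. Beside it we write a barrier of 10.8 kcal/mol at B3LYP/def2-SVP//B3LYP-D3(BJ)/def2-SVP in the gas phase, in electronic energy, above the separated molecules. Beneath that comes a barrier of 6.4 kcal/mol at M06-2X/6-311+G(d,p)//B3LYP-D3(BJ)/def2-SVP in the gas phase, in electronic energy, above the separated molecules. The column closes with a barrier of 9.9 kcal/mol at ωB97X-D/def2-TZVP//B3LYP-D3(BJ)/def2-SVP in the gas phase, in electronic energy, above the separated molecules.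

Now the two sides themselves, product against reactants. The geometry's own level gives a reaction energy of -65.7 kcal/mol at B3LYP-D3(BJ)/def2-SVP in the gas phase, in electronic energy, between the separate, relaxed molecules of the two sides. Beside it we write a reaction energy of -59.0 kcal/mol at B3LYP/def2-SVP//B3LYP-D3(BJ)/def2-SVP in the gas phase, in electronic energy, between the separate, relaxed molecules of the two sides. Beneath that comes a reaction energy of -71.0 kcal/mol at M06-2X/6-311+G(d,p)//B3LYP-D3(BJ)/def2-SVP in the gas phase, in electronic energy, between the separate, relaxed molecules of the two sides. The column closes with a reaction energy of -67.3 kcal/mol at ωB97X-D/def2-TZVP//B3LYP-D3(BJ)/def2-SVP in the gas phase, in electronic energy, between the separate, relaxed molecules of the two sides.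

Let us take the differences in the barrier, in the same order, and begin with the dispersion term. At B3LYP-D3(BJ)/def2-SVP, in electronic energy, the D3(BJ) dispersion term lowers the barrier, counted from the separated molecules, by 6.6 kcal/mol. Next we set the second single-point level against the geometry's own. From B3LYP-D3(BJ)/def2-SVP to M06-2X/6-311+G(d,p)//B3LYP-D3(BJ)/def2-SVP the barrier, counted from the separated molecules, rises by 2.2 kcal/mol; both barriers are in electronic energy in the gas phase. The remaining name on the board gets the same treatment. From B3LYP-D3(BJ)/def2-SVP to ωB97X-D/def2-TZVP//B3LYP-D3(BJ)/def2-SVP the barrier, counted from the separated molecules, rises by 5.7 kcal/mol; both barriers are in electronic energy in the gas phase.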